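Before anything is claimed, what do the drawings themselves say? The azide `C=C[N:9]=[N+:3]=[N-:2]` carries a vinyl group on N9, has N3 in the middle of its chain, and ends in N2, which bears no group. The alkene `C[C:5](C1CCCC1)=[CH2:8]` has a methyl group and a cyclopentyl group on C5, while C8 is a methylene end. Each molecule therefore has two unlike ends, and two unlike ends on each side allow exactly two pairings. Which end goes to which?

Two drawings set out the possibilities. One pairing is `C=C[N:9]=[N+:3]=[N-:2].C[C:5](C1CCCC1)=[CH2:8]>>C=C[N:9]1[N:3]=[N:2][C@@:5](C)(C2CCCC2)[CH2:8]1`, where the substituted carbon goes to the terminal nitrogen: N9-C8 forms and N2-C5 forms. The other is `C=C[N:9]=[N+:3]=[N-:2].C[C:5](C1CCCC1)=[CH2:8]>>C=C[N:9]1[N:3]=[N:2][CH2:8][C@:5]1(C)C1CCCC1`, where the substituted carbon goes to the substituted nitrogen: N9-C5 forms and N2-C8 forms. Either way two bonds form, a ring of five atoms closes, C5-C8 drops to a single bond, and N9-N3 drops to a single bond. C5 is bonded to N2 in one ring and to N9 in the other.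

What could be argued from the structures alone, with no calculation in hand? The forecaster reasoned that the alkene would act as the electron-richer molecule and that the azide would act as the electron-poorer one. The forecaster expected the filled orbital of the alkene to meet the empty orbital of the azide. The two alkyl groups on C5 should polarize the double bond. C8 should then be the nucleophilic carbon, and C5 should be the one best able to carry positive charge. The forecaster thought that N2 would be the electrophilic end of the azide. The forecaster argued that N9 could stabilize a deficit on the carbon bonded to it. The forecaster reasoned that C8 should bond to N2 and that C5 should bond to N9. The forecaster judged that the other pairing would force the opposite polarization. The forecaster expected that the path with the matched ends would have the lower barrier, and it guessed a size for the gap.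

The level is ωB97M-V/def2-TZVP//B3LYP-D3(BJ)/def2-SVP in the gas phase, the energies are given in electronic energy and a barrier is counted from the separated molecules, unless something else is named. First the direction: the blind forecast that the substituted carbon at substituted nitrogen path would have the lower barrier holds: the barrier in electronic energy above the separated molecules at ωB97M-V/def2-TZVP//B3LYP-D3(BJ)/def2-SVP in the gas phase on the substituted carbon at terminal nitrogen path, 21.0 kcal/mol, is higher than that on the substituted carbon at substituted nitrogen path, 19.1 kcal/mol. The blind forecast of 2.5 kcal/mol for the gap by which the substituted carbon at substituted nitrogen path would lie below the other, both barriers taken in electronic energy above the separated molecules at ωB97M-V/def2-TZVP//B3LYP-D3(BJ)/def2-SVP in the gas phase, came out 0.6 kcal/mol too large, which counts as a hit.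

Where does that leave the two paths? The substituted carbon at substituted nitrogen path is favoured over the substituted carbon at terminal nitrogen path, of the paths computed, and the barrier in electronic energy above the separated molecules at ωB97M-V/def2-TZVP//B3LYP-D3(BJ)/def2-SVP in the gas phase of the substituted carbon at terminal nitrogen path lies 1.9 kcal/mol above that of the substituted carbon at substituted nitrogen path.

A gap between two barriers leaves the transition states themselves undescribed. What has to be known next is how far each has come. At both, the reacting atoms form a ring of five atoms. Charges are IAO charges and bond orders are Wiberg bond orders in the IAO basis, at B3LYP-D3(BJ)/def2-SVP. The transition state is early in both paths. For the pairing that joins C5 to N2, N9-C8 stands at 32% of its change in bond order at the transition state of the substituted carbon at terminal nitrogen path, and N2-C5 stands at 35% of its change in bond order. For the pairing that joins C5 to N9, N9-C5 stands at 28% of its change in bond order at the transition state of the substituted carbon at substituted nitrogen path, and N2-C8 stands at 38% of its change in bond order.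

Where does the charge sit at these two saddle points? One atom alone settles little, so the atoms have to be read one at a time. The carbons of the alkene show 0.03 e on C5 at the transition state of the substituted carbon at terminal nitrogen path and -0.25 e on C8. At the rival saddle point the same carbons show 0.09 e on C5 at the transition state of the substituted carbon at substituted nitrogen path and -0.30 e on C8. The vinyl-bearing nitrogen comes to -0.18 e on N9 at the transition state of the substituted carbon at terminal nitrogen path and -0.20 e on N9 at the transition state of the substituted carbon at substituted nitrogen path. At the open end of the azide chain, the charge on N2 at the transition state of the substituted carbon at substituted nitrogen path, -0.14 e, and that at the transition state of the substituted carbon at terminal nitrogen path, -0.16 e, are about the same.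

And the end of each path, the finished ring? The reaction energy in electronic energy between the separate, relaxed molecules of the two sides at ωB97M-V/def2-TZVP//B3LYP-D3(BJ)/def2-SVP in the gas phase on the substituted carbon at terminal nitrogen path, -35.5 kcal/mol, is lower than that on the substituted carbon at substituted nitrogen path, -32.1 kcal/mol.

One check remains: what do the two barriers come to with the method that supplied the geometries? The barrier in electronic energy above the separated molecules at B3LYP-D3(BJ)/def2-SVP in the gas phase on the substituted carbon at substituted nitrogen path, 12.1 kcal/mol, is lower than that on the substituted carbon at terminal nitrogen path, 14.2 kcal/mol.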